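Look at the reactant `C[NH:6][NH:1][CH:7](O)[CH2:9]C` before anything else. C7 carries a hydroxy group, a hydrogen, the nitrogen N1 and the ethyl carbon C9. N1 is bonded to N6, and N6 bears a methyl group and the hydrogen H6. What has to change to reach `C/[N:6]=[NH+:1]\[CH-:7]O` and `C[CH3:9]`? C7-C9 breaks, N6-H6 breaks, and C9-H6 forms, so the ethyl group leaves as ethane with the hydrogen that stood on N6. The reacting atoms H6, N6, N1, C7 and C9 form a ring of five atoms at the transition state. The product that keeps the nitrogens is drawn with a positive formal charge on N1 and a negative one on C7.

What would you say without a computer? The forecaster reasoned that a ring this small would hamper the hydrogen transfer. It reasoned that the transition state would carry a share of the charge separation drawn in the product, and it expected the barrier to be large for both reasons. The forecaster thought that the bond from nitrogen to hydrogen should weaken readily next to the hydrazine lone pairs. It reasoned that the new bond from carbon to hydrogen could form only once the carbon-carbon bond was giving way. The forecaster judged N6-H6 to be the bond that would be further along at the saddle point, with the hydrogen expected to sit closer to nitrogen than to carbon.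

The energies are electronic energies at B3LYP-D3/TZVP in the gas phase, each side as the set optimised it, each molecule on its own: the energies and the saddle point come from the RGD1 data set, which assigned the saddle point to this reaction with a trained classifier and reports no path followed from it at a DFT level. Ours are the bond orders (Wiberg, IAO basis) and the IAO charges, at B3LYP-D3(BJ)/def2-SVP on the set's geometries.

Where does the hydrogen sit? The optimised saddle point has lengths of 1.44 Å for C9-H6 and 2.51 Å for C7-C9 and 1.28 Å for N6-H6 at the transition state. For the new bond, the forecast of 1.50 Å for C9-H6 was 0.06 Å too long, which counts as a hit. The forecast of 1.30 Å for N6-H6 was 0.02 Å too long, which counts as a hit. How far has each bond come? In bond order, N6-H6 has made 47% of its change in bond order, and C9-H6 has made 47% of its change in bond order. Concerning these two bonds to H6, the blind forecast that N6-H6 would be further along than C9-H6 at the transition state stays open: the calculation does not settle it. Now the carbon-carbon bond: C7-C9 has made 71% of its change in bond order at the transition state. At the transition state, N6-H6 is less advanced than C7-C9. You can place the saddle point between the two sides: this is a central transition state.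

How high is the climb? The calculation finds a 74.7 kcal/mol barrier above the reactant. On that height, the blind forecast of 58.0 kcal/mol for the barrier was 16.7 kcal/mol too low. The two sides differ by a 36.0 kcal/mol reaction energy. That leaves, for the way back, a reverse barrier of 38.7 kcal/mol above the separate products.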